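Which bonds have to be made and broken in `C[C:7](=[CH2:2])[CH2:8][S@@:6](C)=[N:4]C(=O)c1cc(F)cc(F)c1>>C[C:7]([CH2:2][N:4](C(=O)c1cc(F)cc(F)c1)[S:6]C)=[CH2:8]`?

C2-N4 has to be made and C8-S6 has to be broken. The step drawn here, read from left to right, is a [2,3] rearrangement of an allyl sulfilimine to an N-allyl sulfenamide.

The left side is one molecule, the sulfilimine `[CH2:2]=[C:7](C)[CH2:8][S@@:6](C)=[N:4]C(=O)c1cc(F)cc(F)c1`, and the right side is one molecule, the sulfenamide `[CH2:8]=[C:7](C)[CH2:2][N:4]([S:6]C)C(=O)c1cc(F)cc(F)c1`; the two are isomers. Read the reactant along its chain of five atoms: N4, S6, C8, C7, C2. Nitrogen N4 stands at one end of that chain and the methylene carbon C2 at the other, and these two ends are the atoms that become bonded. C2 is a terminal methylene on the left and a methylene joined to N4 on the right. C8 is a methylene joined to S6 on the left and a terminal methylene on the right. Between them, C2-C7 drops to a single bond and C7-C8 rises to a double bond. The sulfur-nitrogen bond is drawn double on the left and single on the right. Sulfur S6 is drawn as a stereocentre in the reactant and has no stereo mark in the product. At the reacting atoms, N4 carries a benzoyl group with two fluorine atoms meta to the carbonyl carbon, S6 carries a methyl group, and C7 carries a methyl group of its own.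

Energies, geometries and harmonic frequencies alike come from B3LYP-D3(BJ)/def2-SVP, gas phase; the class is one in which one molecule becomes another; both reaction energies are differences between the reactant and the product, each at its lowest located minimum, product side less reactant side. The correction of this step is +0.7 kcal/mol: its reaction energy is -21.6 kcal/mol in electronic energy and -20.9 kcal/mol with zero-point energy. The correction is a change in zero-point energy, the energy that every vibration keeps even at absolute zero: as many molecules leave as entered, and what changes is how stiff the vibrations are. Leaving the class aside and counting all 17,607 computed steps in which one molecule becomes another, none larger than 26 non-hydrogen atoms, the median of the corrections is 0.0 kcal/mol and four in five fall between -0.9 kcal/mol and +1.9 kcal/mol; a step of an unknown class can go by the rule by the count of molecules: its electronic reaction energy alone, with a margin of 1.9 kcal/mol. Within the class, over 70 counted steps, the correction has its median at +1.1 kcal/mol; +0.6 kcal/mol to +1.3 kcal/mol holds four of five; this step's own correction lies inside that range. Knowing the class sharpens the estimate: add 1.1 kcal/mol to the electronic reaction energy of a further step to reach the one with zero-point energy, margin 0.5 kcal/mol (how far that range reaches from its median: at least four in five of the counted steps stay within that margin); both margins are on the correction between the two kinds of energy, neither on the level's own error. This step by the count of molecules: -21.6 kcal/mol unchanged, against -20.9 kcal/mol from the calculation, a gap of 0.7 kcal/mol, inside the count's margin of 1.9 kcal/mol. The class's rule yields -21.6 kcal/mol plus 1.1 kcal/mol, that is -20.5 kcal/mol, and leaves 0.4 kcal/mol to the computed -20.9 kcal/mol: inside the class's margin of 0.5 kcal/mol; of the two the class's rule lands nearer. The def2-SVP basis is too small for the bonds of oxidised sulfur. This step's electronic reaction energy is better taken from ωB97M-V/def2-TZVP, which on the same geometries gives -15.2 kcal/mol.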